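`C[C@H:7]1[C:1](=[O:6])[CH2:8][CH:2]=[C:9]1c1ccccc1`

How much does the group on C9 change the barrier when these ring ketones give up carbon monoxide?

Let us take that slowly, and start with what you can read off the drawings, using the phenyl member `C[C@H:7]1[C:1](=[O:6])[CH2:8][CH:2]=[C:9]1c1ccccc1` as our example. In every member the ring has five atoms, in the order C1, C7, C9, C2, C8. C1 is the ketone carbon, doubly bonded to O6. C7 carries a methyl group and one hydrogen. C8 carries two hydrogens. C2 carries one hydrogen and shares the ring double bond with C9. C9 has no hydrogen: it carries the group that varies.

The reaction is the same throughout, and written out for the phenyl member it is `C[C@H:7]1[C:1](=[O:6])[CH2:8][CH:2]=[C:9]1c1ccccc1>>C/[CH:7]=[C:9](\c1ccccc1)[CH:2]=[CH2:8].[C-:1]#[O+:6]`. Two bonds break, C7-C1 and C8-C1, and C1 leaves with O6 as carbon monoxide, with C1-O6 rising to a triple bond. The four remaining ring atoms become an open chain: C7-C9 rises to a double bond, C2-C8 rises to a double bond, and C9-C2 drops to a single bond. Now look at where the varied group stands relative to all this. C9 is bonded to C7 and to C2 but has no bond to C1, so the group sits on the chain that remains, on a neighbour of C7, and on neither breaking bond.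

Next, sort the members by the atom attached to C9. Three members attach a ring carbon: the phenyl member, the 4-chlorophenyl member `C[C@H:7]1[C:1](=[O:6])[CH2:8][CH:2]=[C:9]1c1ccc(Cl)cc1`, with chlorine on the carbon opposite the attachment, and the 3,5-difluorophenyl member `C[C@@H:7]1[C:1](=[O:6])[CH2:8][CH:2]=[C:9]1c1cc(F)cc(F)c1`, with fluorine on both meta carbons. The bromo member `C[C@H:7]1[C:1](=[O:6])[CH2:8][CH:2]=[C:9]1Br` puts a single bromine atom directly on C9. Two members attach a carbon that leads on to fluorine: the trifluoromethyl member `C[C@H]1C(=O)CC=C1C(F)(F)F` has that carbon bearing three fluorines, and the trifluoroacetyl member `C[C@@H]1C(=O)CC=C1C(=O)C(F)(F)F` has a carbonyl carbon there, which in turn bears a trifluoromethyl group.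

What would one expect from this alone? From the structures the forecaster reasoned that the group on C9 should act mainly through what it does to the diene taking shape across C7, C9, C2 and C8. The forecaster expected that groups extending the conjugation of that diene would lower the barrier. The forecaster thought that the trifluoroacetyl group would do this best by drawing electron density out of the diene through its carbonyl. The aryl rings should conjugate as well, and the forecaster reasoned that electron-poor rings would help a little more than electron-rich ones. That reasoning would place the 3,5-difluorophenyl member below the 4-chlorophenyl member, and it would place the 4-chlorophenyl member below the phenyl member. Bromine was thought to offer only weak conjugation through its lone pairs, and the forecaster judged that it would hardly help. The forecaster assumed that the trifluoromethyl group could not conjugate at all and that its inductive pull would put the barrier highest of the six.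

For the energies that come next, unless something else is named, an energy here is an electronic energy at ωB97M-V/def2-TZVP on geometries from B3LYP-D3(BJ)/def2-SVP in the gas phase, and a barrier is counted from the reactant at its lowest located minimum.

Now the barriers of all six members. The blind forecast that the barriers would rise in the order the trifluoroacetyl member, the 3,5-difluorophenyl member, the 4-chlorophenyl member, the phenyl member, the bromo member and the trifluoromethyl member does not hold: in rising order of the barrier in electronic energy above the reactant at its lowest located minimum at ωB97M-V/def2-TZVP//B3LYP-D3(BJ)/def2-SVP in the gas phase: the trifluoroacetyl member, 54.0 kcal/mol, and the bromo member, 54.5 kcal/mol, and the trifluoromethyl member, 54.5 kcal/mol, about the same; the 3,5-difluorophenyl member, 55.6 kcal/mol, and the 4-chlorophenyl member, 55.6 kcal/mol, and the phenyl member, 55.8 kcal/mol, about the same. For your question of how much, the calculation gives a range of 1.8 kcal/mol between the lowest and the highest value of the barrier in electronic energy above the reactant at its lowest located minimum at ωB97M-V/def2-TZVP//B3LYP-D3(BJ)/def2-SVP in the gas phase in the series.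

Now the reaction energies. In rising order of the reaction energy in electronic energy between the separate, relaxed molecules of the two sides at ωB97M-V/def2-TZVP//B3LYP-D3(BJ)/def2-SVP in the gas phase: the bromo member, 23.2 kcal/mol; the 3,5-difluorophenyl member, 25.1 kcal/mol, and the 4-chlorophenyl member, 25.1 kcal/mol, and the phenyl member, 25.4 kcal/mol, about the same; the trifluoromethyl member, 27.6 kcal/mol; the trifluoroacetyl member, 29.0 kcal/mol.

Does the reaction energy go along with the barrier here?

Among the six members, in six of the nine pairs that differ in both, the lower barrier in electronic energy above the reactant at its lowest located minimum at ωB97M-V/def2-TZVP//B3LYP-D3(BJ)/def2-SVP in the gas phase goes with the higher reaction energy between the separate, relaxed molecules of the two sides, in the other three with the lower: the two do not go one way together.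

Next come the transition states themselves. A plain distance is the place to begin. In rising order of the length of C7-C1 at the transition state: the trifluoroacetyl member, 2.01 Å; the 4-chlorophenyl member, 2.10 Å, and the 3,5-difluorophenyl member, 2.11 Å, and the phenyl member, 2.11 Å, and the trifluoromethyl member, 2.11 Å, and the bromo member, 2.12 Å, about the same.

The same question can be put through bond orders, and here by bond order is meant the Wiberg bond order in the IAO basis, at B3LYP-D3(BJ)/def2-SVP. In rising order of the share of its change in bond order that C7-C1 has made at the transition state: the trifluoroacetyl member, 51%; the 3,5-difluorophenyl member, 57%, and the 4-chlorophenyl member, 57%, and the phenyl member, 57%, and the trifluoromethyl member, 57%, and the bromo member, 58%, about the same. Now the other breaking bond: in rising order of the share of its change in bond order that C8-C1 has made at the transition state: the bromo member, 58%, and the 3,5-difluorophenyl member, 59%, and the 4-chlorophenyl member, 59%, and the phenyl member, 59%, and the trifluoromethyl member, 60%, about the same; the trifluoroacetyl member, 69%. How evenly do the two bonds go? In rising order of the synchronicity at the transition state: the trifluoroacetyl member, 0.86; the trifluoromethyl member, 0.97, and the 3,5-difluorophenyl member, 0.98, and the 4-chlorophenyl member, 0.99, and the phenyl member, 0.99, and the bromo member, 1.00, about the same.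

Look at the trifluoroacetyl member on its own. The transition state of the trifluoroacetyl member is late, and at the transition state of the trifluoroacetyl member, C7-C1 is less advanced than C8-C1. The two breaking bonds have made 60% of their change in bond order on average at the transition state of the trifluoroacetyl member.

Beside it, take the phenyl member. The transition state of the phenyl member is central, and C8-C1 and C7-C1 are about equally far along at the transition state of the phenyl member. The two breaking bonds have made 58% of their change in bond order on average at the transition state of the phenyl member.

Turn then to the two members with no ring on C9 and no carbonyl there. The transition state of the bromo member is central, and at the transition state of the bromo member, C7-C1 and C8-C1 are about equally far along. The transition state of the trifluoromethyl member is central, and the two breaking bonds have made 59% of their change in bond order on average at the transition state of the trifluoromethyl member.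

The two rings that bear halogen remain. The transition state of the 4-chlorophenyl member is central, and the transition state of the 3,5-difluorophenyl member is central.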